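`CC(C)/[CH:3]=[S+:8]/[O-:2].CC/[CH:1]=[CH:4]\C>>CC[C@H:1]1[O:2][S:8][C@H:3](C(C)C)[C@H:4]1C`

`CC(C)/[CH:3]=[S+:8]/[O-:2].C/[CH:4]=[CH:1]\c1ccoc1>>CC(C)[C@@H:3]1[S:8][O:2][C@@H:1](c2ccoc2)[C@H:4]1C`

Taken from left to right as drawn, the one reaction is a 1,3-dipolar cycloaddition of a sulfine (a thiocarbonyl oxide) to an alkene and so is the other.

The ethyl member and the 3-furyl member differ in one group, the one on C1: an ethyl group in the one reaction, a 3-furyl group in the other. The left-hand side of each reaction holds two molecules. One is the sulfine, common to both members, with an isopropyl group on C3, a double bond between C3 and S8, a positive formal charge on S8 and a negative formal charge on O2, which is bonded to S8. The other is an alkene with a double bond between C4 and C1 and a methyl group on C4. The right-hand side holds one molecule, with a new ring of five atoms: C1, O2, S8, C3 and C4. Two bonds stand there that the left-hand side lacks, C3-C4 and O2-C1. C3-S8 drops to a single bond, C4-C1 drops to a single bond, and the two formal charges are gone. The changed group sits directly on an atom whose bonds change: on the left-hand side, C1 is an alkene carbon; on the right-hand side, C1 is the ring carbon bonded to O2 and C4.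

Reaction energies are ranked with their signs, the more negative being the lower, and not ranked at 1.0 kcal/mol or less apart; reactants and products keep the structures optimised at B3LYP-D3(BJ)/def2-SVP, where their harmonic frequencies are computed as well; only the kind of energy changes; level and medium stay B3LYP-D3(BJ)/def2-SVP and the gas phase; right-hand side less left-hand side, taken between the separate, relaxed molecules of the two sides: that is either member's reaction energy; free energy is meant at 298.15 K, with each molecule as an ideal gas at 1 atm; two molecules end as one in both reactions: translation and rotation are given up for vibration, a loss of entropy that the free energy counts and the electronic energy does not.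

The ethyl member has a reaction energy of -46.1 kcal/mol in electronic energy, the 3-furyl member one of -42.0 kcal/mol: a difference of 4.1 kcal/mol, and the ethyl member lies lower.

Taken in free energy, the reaction energy is -27.1 kcal/mol in the ethyl member's case and -23.2 kcal/mol in the 3-furyl member's; the two differ by 3.9 kcal/mol, with the ethyl member the lower.

The difference, the 3-furyl member's reaction energy less the ethyl member's, is what a formal exchange would cost or give: the 3-furyl member's reaction forwards together with the ethyl member's backwards.

The ethyl member's reaction energy shifts by +19.0 kcal/mol between electronic energy and free energy; the 3-furyl member's shifts by +18.8 kcal/mol; that takes the difference from +4.1 kcal/mol to +3.9 kcal/mol: a change of 0.2 kcal/mol.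

For 480 pairs from 376 reactions of the class, this change of the kind of energy shifts a reaction energy by 18.6 kcal/mol and the difference within a pair by 0.5 kcal/mol, median sizes; in eight pairs out of ten the difference changes by at most 1.0 kcal/mol; 374 pairs can be ranked in electronic energy, and in free energy the ranking is unchanged in 337, reversed in none and lost, as too close, in 37; this pair was itself counted.

Looking ahead to the next pair of this class, the difference in free energy can be put equal to the one in electronic energy, a rule that is off by 1.0 kcal/mol or less eight times out of ten; of the 374 ranked pairs the ranking survives in 337; one reaction energy alone shifts by 18.6 kcal/mol in the median, at least double the 0.5 kcal/mol of a difference; the accuracy of the harmonic treatment is not what these counts test.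

In this pair the difference changes by 0.2 kcal/mol, within the rule's 1.0 kcal/mol; the ethyl member stays the lower member, in electronic energy and in free energy.

How often such an estimate holds was counted on some computed cases of the class; for further cases it may hold less often.

The def2-SVP basis is too small for the bonds of oxidised sulfur. The electronic reaction energies are better taken from ωB97M-V/def2-TZVP, which on the same geometries gives -37.3 kcal/mol for the ethyl member and -34.2 kcal/mol for the 3-furyl member.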